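We begin where the forecaster began, at one carbon of the ring system in these structures: `Clc1cc2c(cc1Cl)n[c:7](n2[C@H]1C[C@@H]([C@@H](CO)O1)O)[Cl:3].C[NH:2]C>>c1(cc2n([C@@H]3O[C@@H]([C@@H](O)C3)CO)[c:7]([NH+:2](C)C)nc2cc1Cl)Cl.[Cl-:3]`. The forecaster thought that C7 was the most electrophilic position in the ring system. As drawn, the step is an attack by a neutral amine at a heteroaryl carbon that bears chlorine.

Let us read the drawing together. In the substrate C7 lies between the two ring nitrogens and carries Cl3, one of those nitrogens carries the sugar, and two further chlorines stand on the benzo ring. In the dimethylamine N2 carries one hydrogen and two methyl groups. C7-N2 forms and C7-Cl3 breaks. In the products N2 bears a positive formal charge and Cl3 stands apart as chloride.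

Now back to the forecaster's board. The forecaster reasoned that the pyridine-like ring nitrogen could take up negative charge. It thought that the two chlorines on the benzo ring would withdraw further density. The forecaster argued that two neutral molecules would have to develop an ammonium-like centre and an incipient chloride. It expected little relief beyond their mutual attraction and the polarisable ring. It assumed that no zwitterionic addition intermediate would be a stable minimum. The forecaster expected one saddle point with the amine nitrogen substantially bonded and the chlorine departing. It expected the chloride to lean towards the amine hydrogen for some electrostatic relief. The forecaster pictured C7-N2 somewhat longer than a finished single bond. It expected C7-Cl3 to be strongly stretched. For the barrier it reasoned that the polar structure would carry an electronic cost, partly offset by ring activation. It expected a further cost in free energy for joining two separated molecules.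

Now we turn to the calculation. OrbMol v2 (a neural network potential) yielded both energies and geometries. Values are gas-phase free energy (298 K and 1 atm, Grimme's treatment of low modes), counted from the separate molecules, except where stated.

We take the new bond at N2 and look at the product. There we have C7-N2 at 1.45 Å at the end of the path. The computed saddle point shows a C7-N2 separation of 1.85 Å at the saddle. The forecast of 1.70 Å for C7-N2 came out 0.15 Å too short.

Next we look at the bond to Cl3, beginning in the reactant, which has C7-Cl3 of length 1.70 Å at the reactant end of the path. The saddle point shows C7-Cl3 at 1.84 Å at the saddle point. For this bond, the forecast of 2.30 Å for C7-Cl3 ended up 0.46 Å too long.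

We can put the same picture in other terms. GFN2-xTB gave both the charges and the Wiberg bond orders. The saddle point has C7-N2 with a bond order of 0.47 at the transition state, beside C7-Cl3 with a bond order of 0.84.

How high does this saddle point stand? The calculation returns a 25.0 kcal/mol barrier. The blind guess of 42.0 kcal/mol for the barrier was 17.0 kcal/mol too high. The barrier rests on a single starting conformer. The potential was built to copy ωB97M-V with def2-TZVPD. To agree with DFT on like steps, the energy of the saddle point was lowered by three tenths of a kcal/mol.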